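Let us begin where the forecaster began. The forecaster saw the structures, the bonds that change, the level, the medium and what was asked. Every number of the calculation stayed hidden. You can stand in the same place, so here is the step: `CCOC(=O)C[C@:1](C)([CH3:3])[Se@:9](C)=[O:7]>>CCOC(=O)C[C:1](C)=[CH2:3].C[Se:9][OH:7]`. The step drawn here, read from left to right, is a selenoxide syn elimination.

What can you read off the drawing? C1 carries the selenium, the methylene that leads to the ester group, and two methyl groups. C3 is one of those methyls, and H3 is one of its hydrogens. Se9 carries a methyl group and O7. On the right, H3 has moved from C3 to O7, the bond from C1 to Se9 is gone, Se9-O7 drops to a single bond, and C3-C1 rises to a double bond. How high is the barrier, and what does the saddle point look like? The drawing leaves both questions open, and here the forecaster had to reason.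

The forecaster reasoned that the oxygen on selenium would reach over and pull H3 from C3 in one move. It thought the carbon-selenium bond would let go in that same move. It argued that an oxygen already held close to the hydrogen should keep the barrier down. The forecaster reasoned that the full substitution at C1 would weaken the carbon-selenium bond and lower the barrier. It expected little from the ester group. A plain methyl carbon with no activation should work mildly against the process. From these points the forecaster inferred a figure for the barrier. It pictured H3 roughly midway between C3 and O7, and it guessed a stretched H3-C3 bond and a still long H3-O7 bond. The forecaster reasoned that breaking and making would both stand about midway, so it expected a central transition state.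

Now to the calculation. For what comes now, energies are given in electronic energy at M06-2X/def2-TZVP//B3LYP-D3(BJ)/def2-SVP in the gas phase and a barrier is counted from the reactant at its lowest located minimum, unless something else is named. How high is the climb? The calculation arrives at a barrier that comes to 23.5 kcal/mol in electronic energy above the reactant at its lowest located minimum at M06-2X/def2-TZVP//B3LYP-D3(BJ)/def2-SVP in the gas phase. The blind forecast of 22.0 kcal/mol for the barrier in electronic energy above the reactant at its lowest located minimum at M06-2X/def2-TZVP//B3LYP-D3(BJ)/def2-SVP in the gas phase lies 1.5 kcal/mol under the calculated value and counts as a hit. The step as a whole comes with a reaction energy of 1.3 kcal/mol in electronic energy between the separate, relaxed molecules of the two sides at M06-2X/def2-TZVP//B3LYP-D3(BJ)/def2-SVP in the gas phase.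

What about the saddle point itself? Begin at the carbon that gives up its hydrogen, where you find an H3-C3 distance of 1.10 Å at the reactant end of the path and then an H3-C3 distance of 1.30 Å at the transition state. The forecast of 1.35 Å for H3-C3 is 0.05 Å longer than the calculated value and counts as a hit. Turn to the bond that forms on oxygen. The path ends with an H3-O7 distance of 0.98 Å at the product end of the path, and the optimised saddle point has an H3-O7 distance of 1.32 Å at the transition state. The forecast of 1.30 Å for H3-O7 is 0.02 Å shorter than the calculated value and counts as a hit. For the bond to selenium, you have a C1-Se9 distance of 2.06 Å at the reactant end of the path and then a C1-Se9 distance of 2.57 Å at the transition state.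

From here on, by bond order is meant the Wiberg bond order in the IAO basis, by charge the IAO charge, at B3LYP-D3(BJ)/def2-SVP. Take the charges at selenium and oxygen. Se9 goes with a charge of 1.05 e on Se9 at the reactant end of the path and then a charge of 0.68 e on Se9 at the transition state. O7 goes with a charge of -0.88 e on O7 at the reactant end of the path and then a charge of -0.72 e on O7 at the transition state.

How far has each bond come? The saddle point carries an H3-C3 bond order of 0.52, an H3-O7 bond order of 0.38 and a C1-Se9 bond order of 0.39. Between the two carbons of the alkene you find a C3-C1 bond order of 1.31. H3-O7 stands at 44% of its change in bond order, and H3-C3 stands at 46% of its change in bond order. C1-Se9 stands at 50% of its change in bond order. On average the three forming and breaking bonds stand at 47% of their change in bond order. Along the path the bonds change in one stage, and along the path H3-C3 and H3-O7 change together. The blind forecast that the transition state would be central holds: the saddle point is central.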